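Look at what is drawn: `N#Cc1ccc([N:9]=[N+:8]=[N-:2])cc1.O=C1OC[CH:1]=[CH:4]1>>N#Cc1ccc([N:9]2[N:8]=[N:2][C@H:4]3C(=O)OC[C@@H:1]23)cc1`. On the left, N9 carries the benzene ring with its cyano group, and N9, N8 and N2 make up the azide chain. In the second reactant, C1 and C4 are the two carbons of a double bond inside a five-membered ring. C4 stands next to the carbonyl carbon of the ester group, and C1 stands next to the methylene carbon that carries the ring oxygen.

What has to change? N9-C1 forms and N2-C4 forms, and these two new bonds close a ring of five atoms. C1-C4 drops to a single bond, and N9-N8 drops to a single bond.

The step drawn here, read from left to right, is a 1,3-dipolar cycloaddition of an azide to an alkene.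

How high is the barrier of this step? And when you say "the barrier", which energy do you mean, and counted from where?

Let us fix a reference: here the level is ωB97M-V/def2-TZVP//B3LYP-D3(BJ)/def2-SVP in the gas phase, energies are told in electronic energy and a barrier is measured from the separated molecules, save where something else is named. In the calculation the step has a 19.9 kcal/mol barrier in electronic energy above the separated molecules at ωB97M-V/def2-TZVP//B3LYP-D3(BJ)/def2-SVP in the gas phase.

Now walk through the kinds of energy. Zero-point energy comes in next, and you reach a 20.8 kcal/mol barrier in electronic energy with zero-point energy above the separated molecules at ωB97M-V/def2-TZVP//B3LYP-D3(BJ)/def2-SVP in the gas phase.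

Enthalpy is the next stop. The enthalpy of activation is the heat content of the saddle point minus that of the starting molecules, at constant pressure, with vibrational and thermal energy included. For this step you read a 20.4 kcal/mol barrier in enthalpy above the separated molecules at ωB97M-V/def2-TZVP//B3LYP-D3(BJ)/def2-SVP in the gas phase.

And free energy? The step carries a 33.3 kcal/mol barrier in free energy (harmonic, 1 atm) above the separated molecules at ωB97M-V/def2-TZVP//B3LYP-D3(BJ)/def2-SVP in the gas phase.

What about the low modes? Treated the other way, they give a 34.4 kcal/mol barrier in free energy (low modes after Grimme, 1 atm) above the separated molecules at ωB97M-V/def2-TZVP//B3LYP-D3(BJ)/def2-SVP in the gas phase.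

And the standard state? Here you find a 31.4 kcal/mol barrier in free energy (harmonic, 1 M) above the separated molecules at ωB97M-V/def2-TZVP//B3LYP-D3(BJ)/def2-SVP in the gas phase, and beside it a 32.5 kcal/mol barrier in free energy (low modes after Grimme, 1 M) above the separated molecules at ωB97M-V/def2-TZVP//B3LYP-D3(BJ)/def2-SVP in the gas phase.

Where does the count start? So far it has started from the separated molecules. The other zero is the complex of the two partners. Counted from the complex of the two partners the barrier in electronic energy at B3LYP-D3(BJ)/def2-SVP in the gas phase is 8.2 kcal/mol higher than counted from the separated molecules. Keep basis-set superposition in mind: with a double-zeta basis, partners that sit close use each other's basis functions, so the complex and the saddle point both come out a few kcal/mol too low relative to the separated molecules.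

Now take the complex as your zero. The step has a 26.2 kcal/mol barrier in electronic energy above the complex of the two partners at ωB97M-V/def2-TZVP//B3LYP-D3(BJ)/def2-SVP in the gas phase. In free energy you get a 29.0 kcal/mol barrier in free energy (harmonic, 1 atm) above the complex of the two partners at ωB97M-V/def2-TZVP//B3LYP-D3(BJ)/def2-SVP in the gas phase.

Where does the step lead?

The step has a reaction energy of -14.1 kcal/mol in electronic energy between the minima at the two ends of the path at B3LYP-D3(BJ)/def2-SVP in the gas phase.

The path has a reaction energy of -18.3 kcal/mol in electronic energy between the minima at the two ends of the path at ωB97M-V/def2-TZVP//B3LYP-D3(BJ)/def2-SVP in the gas phase.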